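Which bonds are lost, which change their order, and what sits at the reacting atoms in `c1cc([C@@H:7]2[CH:9]=[CH:5][CH2:1][N:6]=[N:2]2)co1>>c1cc(/[CH:7]=[CH:9]\[CH:5]=[CH2:1])co1.[N:2]#[N:6]`?

C7 carries one hydrogen and a furan ring, bonded through the ring carbon one atom removed from the oxygen, and it is a stereocentre as drawn. C1 is a methylene carbon. Each of these two carbons is bonded to one nitrogen: C7 to N2 and C1 to N6.

The step drawn here, read from left to right, is a retro-Diels-Alder loss of dinitrogen from a 3,6-dihydropyridazine to a diene.

The reactant is a six-membered ring with two adjacent nitrogen atoms and one carbon-carbon double bond. Its ring runs C7, C9, C5, C1, N6, N2, with the double bonds at C9-C5 and N6-N2. The product side holds two molecules: the open-chain diene `C=C/C=C\c1ccoc1` and dinitrogen `N#N`.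

Two bonds break, C7-N2 and C1-N6, and no bond forms between atoms that were unbonded in the reactant. C7-C9 rises to a double bond, C5-C1 rises to a double bond, N6-N2 rises to a triple bond, and C9-C5 drops to a single bond. The stereocentre at C7 is gone. As drawn, the furan ring and C5 stand on the same side of the new double bond at C7-C9, and C1 is the methylene end of the diene.

The two levels differ in how the energy is computed, not in the structures: the geometries are those of B3LYP-D3(BJ)/def2-SVP; all energies are electronic energies in the gas phase; a reaction energy is the difference between the separate, relaxed molecules of the two sides. This step's reaction energy is -41.1 kcal/mol at M06-2X/def2-TZVP and -39.5 kcal/mol at ωB97M-V/def2-TZVP: a shift of +1.6 kcal/mol. In this class, with 345 steps counted, the same change of level shifts the reaction energy by +1.1 kcal/mol in the median, by +0.6 kcal/mol to +1.8 kcal/mol in eight of ten; among those counted, this step lies inside that span. For a further step of this class, its reaction energy at M06-2X/def2-TZVP plus 1.1 kcal/mol stands for the one at ωB97M-V/def2-TZVP, give or take 0.7 kcal/mol, that span's farthest reach from its median; it is the shift's spread that the margin measures: how near either level comes to the true value is another matter. Worked on this step, -41.1 kcal/mol plus 1.1 kcal/mol makes -40.0 kcal/mol; the value computed at ωB97M-V/def2-TZVP is -39.5 kcal/mol; the difference, 0.5 kcal/mol, is inside the margin.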